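All that the forecaster could see was the pair of structures, the bonds that change, the level, the medium and the questions to be answered; no number of the calculation lay before it. The step as drawn is `CC(=O)Oc1cccc([C:3]#[N+:8][S-:2])c1.Cl[C:7]#[CH:4]>>CC(=O)Oc1cccc(-[c:3]2[n:8][s:2][cH:4][c:7]2Cl)c1`. As drawn, from left to right, this step is a 1,3-dipolar cycloaddition of a nitrile sulfide to an alkyne. Partner A is `CC(=O)Oc1cccc([C:3]#[N+:8][S-:2])c1`, which bears S2, C3 and N8, and partner B is `[CH:4]#[C:7]Cl`, which bears C4 and C7.

Reading the left side atom by atom gives the frame of the problem. In partner A, C3 is triply bonded to N8, which carries a formal positive charge, and N8 is bonded to S2, which carries a formal negative charge. C3 also bears a benzene ring, and that ring carries the ester group, bound through oxygen, meta to C3. In partner B, C7 and C4 are joined by a triple bond, with the chlorine on C7 and a hydrogen on C4. Two bonds must form: C3-C7 joins the carbon end of partner A to the chlorinated carbon, and S2-C4 joins the sulfur end to the carbon that bears hydrogen. The drawn product contains a five-membered ring holding one sulfur, one nitrogen and three carbons, with the aryl group and the chlorine on neighbouring ring carbons.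

What should happen then? The forecaster reasoned that a nitrile sulfide would be a high-energy dipole with weak stabilization. It expected the addition of such a dipole to an alkyne to be facile. The forecaster inferred a figure for the electronic barrier from that reactivity. For the geometry, sulfur was thought to be a large, soft atom with long bonds. The forecaster expected S2-C4 to be considerably longer than C3-C7 at the saddle point, and it guessed a distance for each of the two. The position of the transition state should depend on the driving force. The forecaster reasoned that forming the new ring would bring a large driving force. It concluded that the transition state should resemble the reactants and be early, with the ring only loosely assembled.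

The calculation takes up the same questions in turn, beginning with the distances. The optimised saddle point has C3-C7 measuring 2.38 Å at the transition state. The forecast of 2.20 Å for C3-C7 was 0.18 Å too short. At the sulfur end of the forming ring the same structure has S2-C4 measuring 2.66 Å. The forecast of 2.50 Å for S2-C4 was 0.16 Å too short. The finished ring has C3-C7 measuring 1.45 Å at the product end of the path and S2-C4 measuring 1.72 Å.

How far have the bonds come at the saddle point, and where has the charge gone? Charges are IAO charges and bond orders are Wiberg bond orders in the IAO basis, at B3LYP-D3(BJ)/def2-SVP. The bond order of C3-C7 at the transition state, 0.21, and that of S2-C4, 0.25, are about the same. The two bonds drawn triple on the left show a bond order of 2.17 for C3-N8 at the transition state and a bond order of 2.56 for C7-C4. Charge passes between the partners as well. Partner A has given up 0.08 e of charge at the transition state, and partner B has taken up 0.08 e of charge at the transition state. Atom by atom, the path starts with S2 with a charge of -0.10 e at the reactant end of the path and arrives at S2 with a charge of 0.06 e at the transition state. For the carbon end of partner A the corresponding pair is C3 with a charge of 0.12 e at the reactant end of the path and C3 with a charge of 0.11 e at the transition state. On partner B, the chlorinated carbon appears as C7 with a charge of -0.12 e at the reactant end of the path and C7 with a charge of -0.16 e at the transition state. The carbon bearing hydrogen appears as C4 with a charge of -0.23 e at the reactant end of the path and C4 with a charge of -0.22 e at the transition state.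

The forming bonds can also be placed against their whole change from one side of the step to the other. C3-C7 stands at 18% of its change in bond order, and S2-C4 stands at 20% of its change in bond order. On average the two forming bonds stand at 19% of their change in bond order. At the transition state, S2-C4 and C3-C7 are about equally far along, and the calculation assigns a synchronicity of 0.93 at the transition state. The path has a single stage. The blind forecast that the transition state would be early holds: the transition state is early.

The energy of the step comes next. Barriers are counted from the separated molecules; unless something else is named they are given in electronic energy, in the gas phase, at ωB97M-V/def2-TZVP//B3LYP-D3(BJ)/def2-SVP. For the step as a whole the calculation gives a reaction energy of -91.1 kcal/mol in electronic energy between the separate, relaxed molecules of the two sides at ωB97M-V/def2-TZVP//B3LYP-D3(BJ)/def2-SVP in the gas phase. Going from the gas phase to a conductor-like polarizable continuum model of acetonitrile at B3LYP-D3(BJ)/def2-SVP, in electronic energy, raises the barrier, counted from the separated molecules, by 2.2 kcal/mol. Going from the gas phase to a conductor-like polarizable continuum model of toluene at B3LYP-D3(BJ)/def2-SVP, in electronic energy, raises the barrier, counted from the separated molecules, by 1.1 kcal/mol. The height of the climb remains, and the method enters here. Keeping the structures of the saddle point and of the minima on both sides as B3LYP-D3(BJ)/def2-SVP gave them, the barrier in electronic energy above the separated molecules in the gas phase is 8.0 kcal/mol at B3LYP-D3(BJ)/def2-SVP, 8.0 kcal/mol at B3LYP-D3(BJ)/6-31G(d), 10.3 kcal/mol at B3LYP-D3(BJ)/def2-TZVP, 7.9 kcal/mol at PBE0-D3(BJ)/def2-SVP and 11.7 kcal/mol at ωB97M-V/def2-TZVP. The blind forecast of 15.0 kcal/mol for the barrier in electronic energy above the separated molecules at ωB97M-V/def2-TZVP//B3LYP-D3(BJ)/def2-SVP in the gas phase was 3.3 kcal/mol too high.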